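The phenoxy member: `C/[N:9]=[CH:4]/[CH:1]=[C:8](/Oc1ccccc1)[CH3:6]>>C[NH:9]/[CH:4]=[CH:1]\[C:8](Oc1ccccc1)=[CH2:6]`. The 3-nitrophenyl member: `C/[N:9]=[CH:4]/[CH:1]=[C:8](/c1cccc([N+](=O)[O-])c1)[CH3:6]>>C[NH:9]/[CH:4]=[CH:1]\[C:8](c1cccc([N+](=O)[O-])c1)=[CH2:6]`. Taken from left to right as drawn, each of the two reactions is a [1,5] sigmatropic shift of hydrogen from a methyl group, cis to the imine carbon and facing the lone pair of nitrogen, to the nitrogen of a 1-azadiene, giving a dienamine.

The phenoxy member and the 3-nitrophenyl member share one chain of atoms, N9, C4, C1, C8 and C6, with a methyl group on N9. On the left-hand side of each reaction this chain is an azadiene: C4-N9 and C8-C1 are drawn as double bonds, C1-C4 and C6-C8 as single bonds, and C6 is a methyl carbon that holds H6. On the right-hand side stands a dienamine. Its N9 is an amine nitrogen that holds the former H6, and C6 is a methylene end. H6-N9 is a new bond on the right-hand side, and H6-C6 is lost. C6-C8 and C1-C4 each rise to a double bond, while C8-C1 and C4-N9 each drop to a single bond. The one group that is changed stands on C8, an atom whose bonds change, on the left-hand side and on the right-hand side alike. In the phenoxy member an oxygen atom is bonded to C8 and carries an unsubstituted phenyl ring. In the 3-nitrophenyl member a ring carbon is bonded to C8, and the nitro group stands further off, at the meta position of that ring.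

Reaction energies are ranked with their signs, the more negative being the lower, and not ranked at 1.0 kcal/mol or less apart; a reaction energy is, for both members, the difference between the reactant and the product, each at its lowest located minimum, left-hand side subtracted from right-hand side; only the level changes; the reaction energies stay electronic and in the gas phase; structures are not part of the comparison: reactants and products are those optimised at B3LYP-D3(BJ)/def2-SVP for both levels. The phenoxy member has a reaction energy of 2.0 kcal/mol at B3LYP-D3(BJ)/def2-SVP, the 3-nitrophenyl member one of 2.0 kcal/mol: to the tenth the two values agree, too close to call. At ωB97M-V/def2-TZVP the reaction energy of the phenoxy member is 3.2 kcal/mol and that of the 3-nitrophenyl member 1.7 kcal/mol: a difference of 1.5 kcal/mol, and the 3-nitrophenyl member lies lower. Run the 3-nitrophenyl member's reaction forwards and the phenoxy member's backwards, on paper: the energy of that exchange is the 3-nitrophenyl member's reaction energy less the phenoxy member's. Putting ωB97M-V/def2-TZVP in place of B3LYP-D3(BJ)/def2-SVP shifts the phenoxy member's reaction energy by +1.2 kcal/mol and the 3-nitrophenyl member's by -0.3 kcal/mol; the difference was 0.0 kcal/mol and becomes -1.5 kcal/mol: a change of 1.5 kcal/mol. Within the class (163 counted pairs from 135 reactions), a reaction energy shifts by 0.9 kcal/mol in the median, a difference by 0.7 kcal/mol (sizes only); eight in ten differences change by 1.6 kcal/mol at most; 108 pairs can be ranked at B3LYP-D3(BJ)/def2-SVP, and at ωB97M-V/def2-TZVP the ranking is unchanged in 87, reversed in 3 and lost, as too close, in 18; this pair was itself counted for the class. For one more pair from the class, estimate the difference at ωB97M-V/def2-TZVP by the one at B3LYP-D3(BJ)/def2-SVP; eight times out of ten the two lie within 1.6 kcal/mol; the ranking is kept in 87 of 108 ranked pairs; a difference changes by 0.7 kcal/mol in the median, a reaction energy on its own shifts by 0.9 kcal/mol: more, though not twice as much; the counts compare one setting with the other and give no verdict on either level. This pair: a change of 1.5 kcal/mol in the difference, within the 1.6 kcal/mol that covers eight pairs in ten; at B3LYP-D3(BJ)/def2-SVP no lower member can be named, while at ωB97M-V/def2-TZVP the 3-nitrophenyl member lies lower.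

How often such an estimate holds was counted on some computed cases of the class; for further cases it may hold less often.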